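Begin with what the forecaster had in front of it: the structures, the two bonds that change, the level and the medium. It had no number of the calculation, neither an energy nor a length. You see the same reaction: `C(/CN([C@H]1CCCc2c1nccc2)C[C@@H]1NCc2ccccc2C1)=C\C[N:4](CCC[CH2:5][Br:1])C1CCC(C)(CC1)C>>C(/C=C/CN(C[C@@H]1NCc2ccccc2C1)[C@H]1CCCc2c1nccc2)[N+:4]1(CCC[CH2:5]1)C1CCC(C)(CC1)C.[Br-:1]`

What happens here is a ring closure in which an amine expels bromide from its own chain.

What can you read off? On the left, N4 bears three carbon groups. One of them is a chain of four carbons with C5 as its terminal carbon, and C5 carries Br1. N4-C5 forms and C5-Br1 breaks. The product holds a new five-membered ring and a bromide ion. On the right, N4 has a formal positive charge.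

How high should the barrier be, then? The forecaster reasoned that nothing in the gas phase should offset the developing charges, so separating them should be costly. It argued that an unhindered primary carbon and a good leaving group should lower the barrier. The forecaster judged that the five-membered closure should add little penalty in electronic terms. The forecaster thought that the dimethylcyclohexyl group on N4 should push the barrier up slightly. The forecaster inferred a single figure from these points.

And the geometry? The forecaster expected C5-Br1 to stretch strongly at the saddle point, with bromide carrying much of the negative charge. The forecaster pictured N4-C5 as fairly advanced, and it thought the ring constraint should favour a close approach.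

Now to the calculation. The neural network potential OrbMol v2 gave both geometries and energies. Gas-phase electronic energy is meant, counted from the path's first minimum.

How high is the climb? The calculation finds a barrier that comes to 26.3 kcal/mol. The blind guess of 22.0 kcal/mol for the barrier lay 4.3 kcal/mol too low. Next comes a reaction energy of 3.4 kcal/mol between the minima at either end, where the products stay together as an ion pair. The path was followed from one starting conformer.

Now the geometry. Bond orders are of Wiberg's kind, from GFN2-xTB. Take C5-Br1, the bond that breaks. The reactant has C5-Br1 at 1.96 Å in the path's first minimum, and the saddle point shows a C5-Br1 distance of 2.52 Å at the saddle. The guess of 2.55 Å for C5-Br1 came out 0.03 Å too long. That picture also carries a C5-Br1 bond order of 0.54.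

Turn to N4-C5, the bond that forms. The saddle point carries an N4-C5 bond order of 0.33. The product has N4-C5 measuring 1.53 Å at the path's product end, and the saddle point has N4-C5 measuring 2.04 Å at the saddle point. The forecast of 2.05 Å for N4-C5 was 0.01 Å too long. The potential imitates ωB97M-V with def2-TZVPD. The reaction energy is uphill only because nothing solvates the ions in the gas phase: in a polar solvent such a ring closure runs downhill, to the ammonium salt.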